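`CC(=O)[C:5]1=[CH:1][CH2:10][S:8](=O)(=O)[CH2:2][CH:3]=[C:4]1C`

Two ring methylene carbons, C10 and C2, flank the sulfonyl sulfur S8 in the reaction `CC(=O)[C:5]1=[CH:1][CH2:10][S:8](=O)(=O)[CH2:2][CH:3]=[C:4]1C>>CC(=O)/[C:5]([CH:1]=[CH2:10])=[C:4](\C)[CH:3]=[CH2:2].O=[S:8]=O`. The reactant is a seven-membered ring. An acetyl group stands on C5 and a methyl group on C4; these two carbons are bonded to each other, and each carries a ring double bond, C1-C5 and C4-C3. C1 is bonded to C10, and C3 is bonded to C2, so each double bond ends next to a methylene carbon. Comparing the two sides of the drawing, C10-S8 and C2-S8 break. C10-C1 rises to a double bond, as does C3-C2, and C5-C4 rises to a double bond as well. C1-C5 and C4-C3 each drop to a single bond.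

The step drawn here, read from left to right, is a cheletropic loss of sulfur dioxide from a 2,7-dihydrothiepine 1,1-dioxide to a hexa-1,3,5-triene whose middle double bond is cis along the chain. In the triene that forms, the chain runs cis through the middle double bond, so the two other groups on that bond, one of them a methyl group, stand cis to each other; whether the bond is labelled E or Z depends only on the priority ranks of its groups.

How high is the saddle point between these two ends? How does the figure vary with the kind of energy, and from where is it counted?

For the first figure, the level here is ωB97M-V/def2-TZVP//B3LYP-D3(BJ)/def2-SVP in the gas phase and the kind of energy electronic energy, save where another is named; a barrier is measured from the reactant at its lowest located minimum. The calculation places the saddle point at a barrier of 40.3 kcal/mol above the reactant at its lowest located minimum, in electronic energy at ωB97M-V/def2-TZVP//B3LYP-D3(BJ)/def2-SVP in the gas phase. With the zero-point vibrations included, the step has a barrier of 37.4 kcal/mol above the reactant at its lowest located minimum, in electronic energy with zero-point energy at ωB97M-V/def2-TZVP//B3LYP-D3(BJ)/def2-SVP in the gas phase. The enthalpy of activation is the difference in enthalpy between the transition state and the reactant. For this quantity the calculation yields a barrier of 38.0 kcal/mol above the reactant at its lowest located minimum, in enthalpy at ωB97M-V/def2-TZVP//B3LYP-D3(BJ)/def2-SVP in the gas phase. Free energy is the next kind, and here the step has a barrier of 35.9 kcal/mol above the reactant at its lowest located minimum, in free energy (harmonic, 1 atm) at ωB97M-V/def2-TZVP//B3LYP-D3(BJ)/def2-SVP in the gas phase. The low modes can be treated in another way, which gives a barrier of 36.4 kcal/mol above the reactant at its lowest located minimum, in free energy (low modes after Grimme, 1 atm) at ωB97M-V/def2-TZVP//B3LYP-D3(BJ)/def2-SVP in the gas phase. The standard state remains to be changed. For the harmonic treatment, this choice gives a barrier of 35.9 kcal/mol above the reactant at its lowest located minimum, in free energy (harmonic, 1 M) at ωB97M-V/def2-TZVP//B3LYP-D3(BJ)/def2-SVP in the gas phase. With the Grimme treatment of the low modes, the step has a barrier of 36.4 kcal/mol above the reactant at its lowest located minimum, in free energy (low modes after Grimme, 1 M) at ωB97M-V/def2-TZVP//B3LYP-D3(BJ)/def2-SVP in the gas phase.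

What of the starting point? The minimum at the reactant end of the path is a zero of its own, and counted from there the step has a barrier of 40.3 kcal/mol above the minimum at the reactant end of the path, in electronic energy at ωB97M-V/def2-TZVP//B3LYP-D3(BJ)/def2-SVP in the gas phase.

Where does the step lead? The path has a reaction energy between the minima at the two ends of the path, in electronic energy at ωB97M-V/def2-TZVP//B3LYP-D3(BJ)/def2-SVP in the gas phase that comes to 25.7 kcal/mol. The calculation also yields a reaction energy between the minima at the two ends of the path, in electronic energy at B3LYP-D3(BJ)/def2-SVP in the gas phase that comes to 16.1 kcal/mol.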